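At the reactant end of the path, before any bond has started to change, the two molecules are intact, and the whole change can be read from their structures: `C/[N:4]=[N+:6](\C)[N-:5]C(=O)C(F)(F)F.N#CC[CH:3]=[CH2:2]>>C[N:4]1[N:6](C)[N:5](C(=O)C(F)(F)F)[CH2:2][C@H:3]1CC#N`. As drawn, from left to right, this step is a 1,3-dipolar cycloaddition of an azimine to an alkene.

The azimine, `C/[N:4]=[N+:6](\C)[N-:5]C(=O)C(F)(F)F`, is an open chain of three nitrogens. N4, at one end, carries a methyl group and is drawn with a double bond to the central N6. N6 carries a second methyl group and the formal positive charge. N5, at the other end, is joined to N6 by a single bond and carries the formal negative charge. N5 also bears a trifluoroacetyl group: the carbonyl carbon is bonded directly to N5, and that carbon in turn bears a trifluoromethyl group.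

The alkene, `N#CC[CH:3]=[CH2:2]`, has its double bond between C3 and C2. C2 is a methylene end with two hydrogens and no other group. C3 holds one hydrogen and a cyanomethyl group, with a methylene carbon standing between C3 and the cyano group.

Reading across to the product, `C[N:4]1[N:6](C)[N:5](C(=O)C(F)(F)F)[CH2:2][C@H:3]1CC#N`, two bonds form: N4-C3 and N5-C2. The methyl-bearing end of the azimine joins the alkene carbon that holds the cyanomethyl group, and the end with the trifluoroacetyl group joins the methylene end. N4-N6 drops to a single bond, and C3-C2 drops to a single bond. The four bonds that change all lie among the atoms N4, N6, N5, C2 and C3.

The product is a five-membered ring of three nitrogens and two carbons, drawn with no formal charges. Each nitrogen keeps the group it carried: a methyl group on N4, a methyl group on N6, the trifluoroacetyl group on N5. C2 is now a ring methylene between N5 and C3. C3 is bonded to N4, C2, one hydrogen and the cyanomethyl group, and it is drawn with a defined configuration. The cyano group and the trifluoroacetyl group are drawn unchanged on both sides. The transition state of this step has the endo shape.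

How far a bond has come means the share that it has made of its change in Wiberg bond order between the path's two ends; energies are electronic, at B3LYP-D3(BJ)/def2-SVP, in the gas phase, counted from the complex of the two partners. 19.8 kcal/mol is the barrier, -20.7 kcal/mol the reaction energy. At the saddle point N4-C3 measures 2.13 Å (bond order 0.41) and N5-C2 measures 2.03 Å (bond order 0.42). At the saddle point the two forming bonds have come 42% of their way on the mean; its class, 45 steps computed alike, has a median of 39%, with eight of ten from 35% to 41%: this step lies at the upper edge of that span, within a point of its end. These steps split at their median reaction energy, -26.9 kcal/mol: the more downhill half has its saddle points at a median of 38%, the other half at 40%: in this class the bonds have come less far at the saddle points of the more downhill steps; this step is of the less downhill half. Its class beside two others computed alike, in the order of their median reaction energies; each gives that median and the median of how far the bonds have come at the saddle points: 166 steps of the kind a 1,3-dipolar cycloaddition of a nitrile ylide to an alkene: -61.9 kcal/mol, 23%; this step's own class, 45 steps: -26.9 kcal/mol, 39%; 210 steps of the kind a Diels-Alder reaction of an azine with an alkene: -7.0 kcal/mol, 42%. Eight of ten or more of the steps of this step's class keep within 4 points of its median; allow for as much on a next step of the class; less far the more downhill that next step is. At the more reliable ωB97M-V/def2-TZVP the median reaction energy for the 1,3-dipolar cycloaddition of a nitrile ylide to an alkene would be about -70 kcal/mol in place of -61.9 kcal/mol. At ωB97M-V/def2-TZVP the median reaction energy for the Diels-Alder reaction of an azine with an alkene would be about -13 kcal/mol in place of -7.0 kcal/mol.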